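`[CH2:2]=[N+:8]=[N-:7].COC(=O)c1ccc([C:5]#[CH:1])cc1`

Ring first: five reacting atoms, C2, N8, N7, C5 and C1, in `[CH2:2]=[N+:8]=[N-:7].COC(=O)c1ccc([C:5]#[CH:1])cc1>>COC(=O)c1ccc([C:5]2=[CH:1][CH2:2][N:8]=[N:7]2)cc1`. As drawn, from left to right, this step is a 1,3-dipolar cycloaddition of a diazo compound to an alkyne.

Reading the drawing: C2 is the methylene end of the diazo group and N7 its terminal nitrogen, with N8 between them. C5 is the alkyne carbon that carries the benzene ring, whose ester group stands para; C1 is the alkyne carbon with the hydrogen. Two bonds form, C2-C1 and N7-C5, and they close the ring. C2-N8 drops to a single bond. C1-C5 is drawn triple on the left and double on the right.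

How high is the barrier to this? And what do I even mean by "the barrier": what happens to the number when I leave bare electronic energy, and what happens when the same geometries go to other functionals?

Convention for these notes: barriers are counted from the separated molecules; unless something else is named they are given in electronic energy, in the gas phase, at ωB97M-V/def2-TZVP//B3LYP-D3(BJ)/def2-SVP. On that footing the saddle point has a barrier of 15.9 kcal/mol in electronic energy above the separated molecules at ωB97M-V/def2-TZVP//B3LYP-D3(BJ)/def2-SVP in the gas phase.

Kinds of energy next, one at a time. Zero-point energy is the vibrational energy that a molecule keeps even in its lowest vibrational state, and bare electronic energy leaves it out. With it included, the entry is a barrier of 17.2 kcal/mol in electronic energy with zero-point energy above the separated molecules at ωB97M-V/def2-TZVP//B3LYP-D3(BJ)/def2-SVP in the gas phase. Going from electronic energy to electronic energy with zero-point energy at B3LYP-D3(BJ)/def2-SVP in the gas phase raises the barrier, counted from the separated molecules, by 1.3 kcal/mol.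

Enthalpy is the next stop, with a barrier of 16.6 kcal/mol in enthalpy above the separated molecules at ωB97M-V/def2-TZVP//B3LYP-D3(BJ)/def2-SVP in the gas phase. Going from electronic energy to enthalpy at B3LYP-D3(BJ)/def2-SVP in the gas phase moves the barrier, counted from the separated molecules, by 0.7 kcal/mol, which counts as about the same.

Free energy comes after that, and the harmonic treatment has a barrier of 27.9 kcal/mol in free energy (harmonic, 1 atm) above the separated molecules at ωB97M-V/def2-TZVP//B3LYP-D3(BJ)/def2-SVP in the gas phase. Going from electronic energy to free energy (harmonic, 1 atm) at B3LYP-D3(BJ)/def2-SVP in the gas phase raises the barrier, counted from the separated molecules, by 12.0 kcal/mol.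

Swapping the treatment of the low modes gives a barrier of 28.9 kcal/mol in free energy (low modes after Grimme, 1 atm) above the separated molecules at ωB97M-V/def2-TZVP//B3LYP-D3(BJ)/def2-SVP in the gas phase. Going from electronic energy to free energy (low modes after Grimme, 1 atm) at B3LYP-D3(BJ)/def2-SVP in the gas phase raises the barrier, counted from the separated molecules, by 13.0 kcal/mol.

The standard state is the last switch. The harmonic treatment then has a barrier of 26.0 kcal/mol in free energy (harmonic, 1 M) above the separated molecules at ωB97M-V/def2-TZVP//B3LYP-D3(BJ)/def2-SVP in the gas phase. Going from electronic energy to free energy (harmonic, 1 M) at B3LYP-D3(BJ)/def2-SVP in the gas phase raises the barrier, counted from the separated molecules, by 10.1 kcal/mol. The Grimme treatment has a barrier of 27.0 kcal/mol in free energy (low modes after Grimme, 1 M) above the separated molecules at ωB97M-V/def2-TZVP//B3LYP-D3(BJ)/def2-SVP in the gas phase. Going from electronic energy to free energy (low modes after Grimme, 1 M) at B3LYP-D3(BJ)/def2-SVP in the gas phase raises the barrier, counted from the separated molecules, by 11.1 kcal/mol.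

Now the levels, with the geometries held. On the geometries optimised at B3LYP-D3(BJ)/def2-SVP, the saddle point's and those of the minima on both sides, the barrier in electronic energy above the separated molecules in the gas phase comes to 11.7 kcal/mol at B3LYP-D3(BJ)/def2-SVP, 13.7 kcal/mol at M06-2X/6-31G(d), 10.7 kcal/mol at PBE0-D3(BJ)/def2-SVP, 15.0 kcal/mol at ωB97X-D/def2-SVP and 15.9 kcal/mol at ωB97M-V/def2-TZVP.

Each one against the geometry's own level, in turn. The first comparison: set against B3LYP-D3(BJ)/def2-SVP, M06-2X/6-31G(d)//B3LYP-D3(BJ)/def2-SVP raises the barrier, counted from the separated molecules, by 2.0 kcal/mol, both in electronic energy in the gas phase. The second: set against B3LYP-D3(BJ)/def2-SVP, PBE0-D3(BJ)/def2-SVP//B3LYP-D3(BJ)/def2-SVP moves the barrier, counted from the separated molecules, by 1.0 kcal/mol, which counts as about the same, both in electronic energy in the gas phase. The third: set against B3LYP-D3(BJ)/def2-SVP, ωB97X-D/def2-SVP//B3LYP-D3(BJ)/def2-SVP raises the barrier, counted from the separated molecules, by 3.3 kcal/mol, both in electronic energy in the gas phase.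

Where does the step lead? The step shows a reaction energy of -52.4 kcal/mol in electronic energy between the minima at the two ends of the path at B3LYP-D3(BJ)/def2-SVP in the gas phase. The step also shows a reaction energy of -55.4 kcal/mol in electronic energy between the minima at the two ends of the path at ωB97M-V/def2-TZVP//B3LYP-D3(BJ)/def2-SVP in the gas phase.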